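A: In `C[C@@]1(S(C)(=O)=O)C[C@@H:8]2[N:5]=[N:1][C@H:6]1[CH:3]=[N:7]2>>C[C@@]1(S(C)(=O)=O)C[CH:8]=[N:7][CH:3]=[CH:6]1.[N:1]#[N:5]`, C6 carries one hydrogen and is joined to a quaternary carbon that bears a methyl group and the methylsulfonyl group.

B: And C8, at the other end of the molecule?

A: C8 also carries one hydrogen. Its one carbon neighbour is a methylene group, and that methylene is bonded to the same quaternary carbon. So the quaternary carbon and the methylene form one bridge between C6 and C8.

B: What are the other two bridges?

A: N1 and N5, joined by a double bond, form the second: N1 is bonded to C6 and N5 to C8. C3 and N7, also joined by a double bond, form the third: C3 is bonded to C6 and N7 to C8.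

B: So C6 and C8 are linked by three bridges of two atoms each, and every ring of the bicyclic frame has six members. Which bridge leaves?

A: The right-hand side shows `[N:1]#[N:5]`, so it is the bridge of the two nitrogens. C6-N1 and N5-C8 break, and N1-N5 rises to a triple bond.

B: What is left behind?

A: The other product is `C[C@]1(S(C)(=O)=O)[CH:6]=[CH:3][N:7]=[CH:8]C1`, a six-membered ring with one nitrogen in it. C6-C3 rises to a double bond, C8-N7 rises to a double bond, and N7-C3 drops to a single bond.

B: Does any new bond form?

A: None does. Two bonds break, and the remaining changes sit in bonds already present in the reactant. No bond at the quaternary carbon changes, so the methyl and methylsulfonyl groups stay where they are drawn.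

B: How high is the saddle point on this path?

A: Energies are electronic, at B3LYP-D3(BJ)/def2-SVP; the barrier is counted from the minimum at the reactant end of the path; each number in a solvent rests on single points at the gas-phase geometries and is set against the gas phase; 0.5 kcal/mol or less counts as about the same. In the calculation, this loss of dinitrogen has a barrier of 7.7 kcal/mol in the gas phase.

B: In the conductor-like model acetonitrile raises the barrier by 1.8 kcal/mol and toluene raises it by 1.0 kcal/mol.

A: In SMD acetonitrile raises the barrier by 2.3 kcal/mol and toluene raises it by 1.0 kcal/mol.

B: For each solvent the two continuum models, the conductor-like one and SMD, give barriers within 0.5 kcal/mol of each other.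

A: The charges are IAO charges.

B: The labelled atoms are the bridgehead carbons C6 and C8, the bridge nitrogens N1 and N5, and C3 and N7 of the other unsaturated bridge; C6-N1 and N5-C8 break, N1-N5 rises to a triple bond, C6-C3 and C8-N7 rise to double bonds, and N7-C3 drops to a single bond.

A: The labelled atoms bear about as much charge, whatever its sign, at the transition state as at the reactant end of the path. In every 100 steps computed alike whose labelled atoms bear about as much charge, signs aside, at the transition state, acetonitrile in the conductor-like model lowers the barrier in 51, raises it in 16 and leaves it about the same in 33: this step belongs to the 16 with the higher barrier; in SMD acetonitrile raises this step's barrier.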